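`C/[N:8]=[CH:3]/[C:4]([N+](=O)[O-])=[C:2](/C)[CH3:9]`

Let us draw the reactant on the board and read off what sits where. N8 is an imine nitrogen: it carries a methyl group and is double-bonded to C3. C3 carries a single hydrogen and is joined to C4. C4 bears the nitro group and is double-bonded to C2. C2 carries two methyl groups; the carbon of one of them is C9, with H9 among its hydrogens.

Now the whole step, from left to right: `C/[N:8]=[CH:3]/[C:4]([N+](=O)[O-])=[C:2](/C)[CH3:9]>>C[NH:8]/[CH:3]=[C:4](/[N+](=O)[O-])[C:2](C)=[CH2:9]`. As drawn, from left to right, this step is a [1,5] sigmatropic shift of hydrogen from a methyl group, cis to the imine carbon and facing the lone pair of nitrogen, to the nitrogen of a 1-azadiene, giving a dienamine.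

We take the drawing bond by bond. H9-N8 forms and H9-C9 breaks. C9-C2 rises to a double bond, and C4-C3 rises to a double bond. C2-C4 drops to a single bond, and C3-N8 drops to a single bond. The nitro group stays on C4 on both sides, the methyl group stays on N8, and the other methyl group stays on C2. On the right, N8 bears the former H9, and C9 is a methylene end.

That is as much as the drawing gives us, and for the rest we turn to the calculation. What follows is electronic energy at B3LYP-D3(BJ)/def2-SVP in the gas phase wherever nothing else is named, with each barrier counted from the minimum at the reactant end of the path. Bond orders are Wiberg bond orders in the IAO basis.

We put our eye on H9-N8 and H9-C9: at 25% of the stretch of the path in which the bonds change the electronic energy at B3LYP-D3(BJ)/def2-SVP in the gas phase is 11.1 kcal/mol above the minimum at the reactant end of the path, with H9-N8 at 1.75 Å (bond order 0.10), H9-C9 at 1.11 Å (0.81).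

Where does the transition state lie? The transition state lies at 50% of the stretch of the path in which the bonds change.

How high is the climb to that point? We have a barrier of 19.8 kcal/mol in electronic energy above the minimum at the reactant end of the path at B3LYP-D3(BJ)/def2-SVP in the gas phase. Beside it stands a barrier of 24.5 kcal/mol in electronic energy above the minimum at the reactant end of the path at ωB97M-V/def2-TZVP//B3LYP-D3(BJ)/def2-SVP in the gas phase.

How far have the bond changes come at the transition state? Judged by how far the bond changes have come at the transition state, 50% on average (under 40% early, over 60% late), the transition state is central; the per cent of the stretch says where it lies on the way, which is another measure. The path has a single stage.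

Then we return to H9-N8 and H9-C9: at 95% of the stretch of the path in which the bonds change the electronic energy at B3LYP-D3(BJ)/def2-SVP in the gas phase is 2.7 kcal/mol above the minimum at the reactant end of the path, with H9-N8 at 1.02 Å (bond order 0.82), H9-C9 at 1.92 Å (0.06).

Note that the point at 95% of that stretch is not the path's end: its energy stands 7.2 kcal/mol above the minimum at the product end of the path. The calculation gives a reaction energy in electronic energy between the minima at the two ends of the path at B3LYP-D3(BJ)/def2-SVP in the gas phase that comes to -4.5 kcal/mol.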